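Here is the step, and your task is to name the bonds that have to be made and broken: `C=CC[N+:4](=[CH2:6])[O-:9].C=CC[CH:8]=[CH2:3]>>C=CC[N:4]1[CH2:6][CH2:3][C@H:8](CC=C)[O:9]1`. As drawn, from left to right, this step is a 1,3-dipolar cycloaddition of a nitrone to an alkene.

What has to be made? Two bonds form, C6-C3 and O9-C8. And what has to be broken? As drawn, no bond breaks outright: C6-N4 drops to a single bond, and C3-C8 drops to a single bond. N4-O9 is drawn as a single bond on both sides.

Now, what are you looking at in each molecule? Take the nitrone, `C=CC[N+:4](=[CH2:6])[O-:9]`. N4 carries a formal positive charge and has three neighbours: C6, a methylene carbon joined to it by the double bond; O9, which carries a formal negative charge; and an allyl group. Then take the alkene, `C=CC[CH:8]=[CH2:3]`. It is a chain of five carbons with a terminal double bond at each end and one methylene carbon between them. Which double bond reacts? The one between C8 and C3. C3 is a methylene end, and C8 bears one hydrogen and an allyl group. The other double bond of this molecule stays as drawn, and so does the one in the allyl group on N4.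

Which end meets which? The methylene carbons C6 and C3 join, and O9 goes to C8, the carbon that bears the allyl group. At the transition state the reacting atoms form a ring of five atoms, and its shape is endo.

What is new in the product? A five-membered ring holds the nitrogen and oxygen side by side, both formal charges are gone, N4 keeps its allyl group, and C8 is now a stereocentre bearing O9, a hydrogen and its allyl group.

Barriers from the separated molecules, in electronic energy, in the gas phase, on geometries optimised at B3LYP-D3(BJ)/def2-SVP.

13.4 kcal/mol at M06-2X/def2-TZVP, 12.6 kcal/mol at ωB97M-V/def2-TZVP: this step's barrier moves by -0.8 kcal/mol between the two.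

Eight of ten of the 299 steps of its class computed alike show a move between -1.3 kcal/mol and -0.2 kcal/mol, with a median of -0.7 kcal/mol: this step lies inside that span.

For a next step of this class computed alike: add the class's median to the barrier at M06-2X/def2-TZVP and allow for 0.6 kcal/mol: so near the sum came to the barrier at ωB97M-V/def2-TZVP in eight of ten or more of these steps.

For this step the sum is 12.7 kcal/mol and the barrier at ωB97M-V/def2-TZVP 12.6 kcal/mol: 0.1 kcal/mol apart, within the allowance.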